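Note to self, groups first. In `CCC(=O)[C:4]1=[CH:12][CH2:11][CH2:7][CH:6]=[C:3]1C` the ring carbon C4 bears a propanoyl group and its neighbour C3 bears a methyl group, while the reacting carbons C11 and C7 are adjacent ring methylenes with hydrogens as their sole substituents. The partner is ethyne, `[CH:1]#[CH:9]`, with one hydrogen on each of C1 and C9. On the product side stand the aryl ketone `CCC(=O)[c:4]1[cH:12][cH:11][cH:7][cH:6][c:3]1C` and ethene, `[CH2:1]=[CH2:9]`. The step drawn here, read from left to right, is a transfer of two hydrogens from a cyclohexadiene to an alkyne, drawn as one step.

The ring of the cyclohexadiene has six carbons. In it, C4-C12 and C6-C3 are drawn double, with C12 joined to C11 and C6 joined to C7. New on the product side are H11-C1 and H7-C9; gone are H11-C11 and C7-H7. H11 and H7 start on neighbouring ring carbons and end on neighbouring carbons of ethene. C11 and C7 each end with one hydrogen. C1-C9, a triple bond in the alkyne, is a double bond in ethene. The product ring is a benzene ring: C11-C7, C11-C12 and C7-C6, each drawn single in the cyclohexadiene, are ring bonds of it, and so are C6-C3 and C4-C12.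

Reaction energies are differences between the separate, relaxed molecules of the two sides; all energies are electronic energies in the gas phase; both levels are run on one set of geometries, from B3LYP-D3(BJ)/def2-SVP. This step's reaction energy reads -49.6 kcal/mol at M06-2X/def2-TZVP and -49.7 kcal/mol at ωB97M-V/def2-TZVP; that is a shift of -0.1 kcal/mol. For this class (46 counted steps), shifts run from -1.2 kcal/mol to -0.2 kcal/mol in eight cases of ten, with a median of -0.8 kcal/mol; this step is not among those counted; it lies over that span. With a further step of this class in hand, take 0.8 kcal/mol off its reaction energy at M06-2X/def2-TZVP to estimate the one at ωB97M-V/def2-TZVP, give or take 0.6 kcal/mol (how far that span reaches from its median); the margin is on the shift between the two levels alone, not on how accurate either level is; a margin of more than half the median (0.6 kcal/mol on 0.8 kcal/mol) leaves the sign of the shift settled in eight cases of ten and its size open between -1.2 kcal/mol and -0.2 kcal/mol: what carries over is which way, not how far. Worked on this step, -49.6 kcal/mol less 0.8 kcal/mol makes -50.4 kcal/mol; the value computed at ωB97M-V/def2-TZVP is -49.7 kcal/mol, 0.7 kcal/mol away, outside the margin; without the median shift the two values lie 0.1 kcal/mol apart: on this step the rule widens the gap.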